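What stands on each side of this step, and which bonds are new on the product side?

Look at what sits on the reacting atoms in the drawing, `Cl[C:1]#[N+:2][N-:7]c1ccccc1.c1csc([CH:8]=[O:9])c1>>Cl[C:1]1=[N:2][N:7](c2ccccc2)[C@@H:8](c2cccs2)[O:9]1`: a chlorine on C1, a phenyl ring on N7, and on C8 a hydrogen and a thiophene ring, joined through the ring carbon next to sulfur.

The step drawn here, read from left to right, is a 1,3-dipolar cycloaddition of a nitrile imine to a carbonyl group.

Two molecules stand on the left. One holds a chain of three atoms, C1, N2 and N7, with a triple bond from C1 to N2 and a single bond from N2 to N7; N2 carries a formal positive charge and N7 a formal negative charge. The other is an aldehyde on a thiophene ring, and its carbonyl group is C8 doubly bonded to O9.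

One molecule stands on the right: a five-membered ring of C1, N2, N7, C8 and O9, with no formal charges. Two bonds form: C1-O9 joins the carbon bearing chlorine to the carbonyl oxygen, and N7-C8 joins the nitrogen bearing phenyl to the carbonyl carbon. No pair of bonded atoms comes apart: O9-C8 drops to a single bond, and C1-N2 drops to a double bond. C8 now has four different neighbours, which makes it a stereocentre, and the drawing gives it one definite configuration.

The geometries come from B3LYP-D3(BJ)/def2-SVP and stay the same at both levels; a reaction energy is the difference between the separate, relaxed molecules of the two sides; the energies are electronic, in the gas phase.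

The reaction energy of this step is -41.7 kcal/mol at B3LYP/def2-SVP, -50.2 kcal/mol at B3LYP-D3(BJ)/def2-SVP: a shift of -8.5 kcal/mol.

Over 67 counted steps of this class, the median shift is -6.0 kcal/mol, with eight of ten between -8.0 kcal/mol and -4.3 kcal/mol; this step is among those counted and lies under that span.

Given a further step of the class, take 6.0 kcal/mol off its reaction energy at B3LYP/def2-SVP to estimate the one at B3LYP-D3(BJ)/def2-SVP, with a margin of 2.0 kcal/mol (how far that span reaches from its median); the margin is on the shift between the two levels alone, not on how accurate either level is.

On this step: -41.7 kcal/mol less 6.0 kcal/mol gives -47.7 kcal/mol, where B3LYP-D3(BJ)/def2-SVP gives -50.2 kcal/mol; the two values lie 2.5 kcal/mol apart, outside the margin.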